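A: Start with the bonds. In `C=N/[CH:5]=[C:9](/[C:8](=C)O)[NH2:3]` the carbon C8, which carries the hydroxyl group and a terminal methylene, is attached to C9. In `C=N[CH:5]([C:8](=C)O)[C-:9]=[NH2+:3]` it is attached to C5. So C8-C5 forms and C8-C9 breaks, and the whole substituent moves from one carbon to its neighbour.

B: And the carbons it moves between?

A: C9 and C5 are drawn with a double bond in the reactant. C9-C5 drops to a single bond in the product. C9 keeps its amino nitrogen, and C9-N3 rises to a double bond. The product is drawn with a negative formal charge on C9 and a positive one on N3.

B: Then C9 has only two neighbours left in the product, C5 and N3. What does the saddle point look like?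

A: The reacting atoms C5, C8 and C9 form a ring of three atoms there. The migrating carbon bridges the two carbons it travels between.

B: Where do the geometries come from?

A: The saddle point and the minima on both sides of it were optimised at B3LYP-D3(BJ)/def2-SVP in the gas phase. Every other level is a single point on those structures.

B: So two things are open. How high is the climb for this shift at the geometry's own level, and how much does the number move when the level changes?

A: The convention before any energy: what follows is electronic energy at B3LYP-D3(BJ)/def2-SVP in the gas phase wherever nothing else is named, with each barrier counted from the minimum at the reactant end of the path.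

B: Go on, then, with the barrier itself.

A: For this shift the calculation gives a 79.0 kcal/mol barrier in electronic energy above the minimum at the reactant end of the path at B3LYP-D3(BJ)/def2-SVP in the gas phase.

B: Next the same functional name without the correction term.

A: There the calculation gives a 79.5 kcal/mol barrier in electronic energy above the minimum at the reactant end of the path at B3LYP/def2-SVP//B3LYP-D3(BJ)/def2-SVP in the gas phase.

B: And the two levels with the other basis set?

A: One of them yields a 76.4 kcal/mol barrier in electronic energy above the minimum at the reactant end of the path at M06-2X/def2-TZVP//B3LYP-D3(BJ)/def2-SVP in the gas phase. The other yields a 75.5 kcal/mol barrier in electronic energy above the minimum at the reactant end of the path at ωB97M-V/def2-TZVP//B3LYP-D3(BJ)/def2-SVP in the gas phase.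

B: The product is drawn with separated charges. Where does it lie relative to the reactant?

A: At the geometry's own level the calculation finds a reaction energy in electronic energy between the minima at the two ends of the path at B3LYP-D3(BJ)/def2-SVP in the gas phase that comes to 45.8 kcal/mol. Next comes a reaction energy in electronic energy between the minima at the two ends of the path at B3LYP/def2-SVP//B3LYP-D3(BJ)/def2-SVP in the gas phase that comes to 46.6 kcal/mol.

B: And the remaining two?

A: The calculation gives a reaction energy in electronic energy between the minima at the two ends of the path at M06-2X/def2-TZVP//B3LYP-D3(BJ)/def2-SVP in the gas phase that comes to 41.6 kcal/mol. The fourth value is a reaction energy in electronic energy between the minima at the two ends of the path at ωB97M-V/def2-TZVP//B3LYP-D3(BJ)/def2-SVP in the gas phase that comes to 38.3 kcal/mol.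

B: Now the barrier shifts against the geometry's own level, in the same order.

A: In electronic energy in the gas phase, the change from B3LYP-D3(BJ)/def2-SVP to B3LYP/def2-SVP//B3LYP-D3(BJ)/def2-SVP moves the barrier, counted from the minimum at the reactant end of the path, by 0.5 kcal/mol, which counts as about the same. In electronic energy in the gas phase, the change from B3LYP-D3(BJ)/def2-SVP to M06-2X/def2-TZVP//B3LYP-D3(BJ)/def2-SVP lowers the barrier, counted from the minimum at the reactant end of the path, by 2.6 kcal/mol.

B: And the fourth level?

A: In electronic energy in the gas phase, the change from B3LYP-D3(BJ)/def2-SVP to ωB97M-V/def2-TZVP//B3LYP-D3(BJ)/def2-SVP lowers the barrier, counted from the minimum at the reactant end of the path, by 3.5 kcal/mol.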